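Begin with the ring of atoms in which the bonds change: in `C[N+:3](=[NH:2])[NH-:5].[CH:7]#[CH:6]>>C[N:3]1[NH:2][CH:7]=[CH:6][NH:5]1` the reacting atoms at the transition state form a ring of five, and those five are N2, N3, N5, C6 and C7. Which molecules bring these atoms? One is `C[N+](=N)[NH-]`, a chain of three nitrogens, and the other is `C#C`, two carbons joined by a triple bond.

Read the chain atom by atom, as you would at the board. N3 stands in the middle, carries the methyl group and bears the formal positive charge. N2 is one end: it has one hydrogen and a double bond to N3. N5 is the other end: it has one hydrogen, a single bond to N3 and the formal negative charge. And the other partner? C6 and C7 each hold one hydrogen and share the triple bond, and nothing else is attached to them.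

Now look at the product, `C[N:3]1[NH:2][CH:7]=[CH:6][NH:5]1`. Where have the chain ends gone? N2 has a bond to C7, and N5 has a bond to C6. N3 keeps its methyl group. Follow the bonds round from N3 through N2, C7, C6 and N5 and back to N3, and you have walked a closed ring. What has become of the formal charges? The product as drawn carries none: the plus on N3 and the minus on N5 are both gone.

Now count the bonds for yourself. Two new bonds form, each from a chain end to a carbon, and nothing breaks as drawn. What does the step cost?

Each number in a solvent rests on single points at the gas-phase geometries, in electronic energy at B3LYP-D3(BJ)/def2-SVP, and is set against the gas phase; the barrier is counted from the complex of the two partners; up to 0.5 kcal/mol counts as about the same. For this step the calculation gives a barrier of 13.9 kcal/mol in the gas phase. With the conductor-like model, acetonitrile raises the barrier by 2.2 kcal/mol; toluene raises it by 1.3 kcal/mol. With SMD, acetonitrile raises the barrier by 1.8 kcal/mol; toluene raises it by 0.6 kcal/mol. For toluene SMD leaves the barrier 0.7 kcal/mol below the conductor-like model's, the larger of the two gaps between the models. By charge is meant the IAO charge. The labelled atoms are, as drawn, the three nitrogens N2, N3 and N5 of the chain and the two carbons C6 and C7, and at them N2-C7 and N5-C6 form, N2-N3 drops to a single bond and C7-C6 drops to a double bond. Signs aside, the labelled atoms bear 0.24 e less charge at the transition state than at the reactant end of the path. Of every 100 steps computed alike whose labelled atoms bear over 0.10 e less charge, signs aside, at the transition state, acetonitrile in the conductor-like model lowers the barrier in 31, leaves it about the same in 36 and raises it in 33: this step is one of the 33 with the higher barrier; in SMD acetonitrile raises this step's barrier.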